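`O=[C:5]([CH:9]=[N+:4]=[N-:6])[CH2:3]CC(F)(F)F`

Begin with the bonds to be made and broken, C3-C9, C3-C5 and C9-N4, and read them off the reaction as drawn: `O=[C:5]([CH:9]=[N+:4]=[N-:6])[CH2:3]CC(F)(F)F>>[N:6]#[N:4].O=[C:5]=[CH:9][CH2:3]CC(F)(F)F`. As drawn, from left to right, this step is a Wolff rearrangement.

What do you have on the left? One molecule, a diazo ketone. C5 is the carbonyl carbon: it carries its oxygen by a double bond and has two carbon neighbours, C9 and C3. C9 bears one hydrogen and is doubly bonded to N4, and N4 is doubly bonded to N6. The formal charges sit on that chain of atoms, plus on N4 and minus on N6, and the molecule as a whole is neutral. C3 is a methylene carbon. Beyond it stands a second methylene carbon, and that one carries the trifluoromethyl group. You will find no ring in any drawn structure here.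

What changes at these atoms? C9-N4 breaks, and N4 and N6 go off as a molecule of their own. C3-C5 breaks as well. C3-C9 forms, so the chain that stood on C5 now stands on C9. C5-C9 rises to a double bond. That makes two bonds broken and one new bond between carbons. No bond at the trifluoromethyl group changes.

And on the right? You have two molecules. One is nitrogen, `[N:6]#[N:4]`, uncharged, with N4 and N6 joined by a triple bond. The other is the ketene `O=[C:5]=[CH:9][CH2:3]CC(F)(F)F`, where C5 now bears two double bonds, one to oxygen and one to C9, and C9 bears its hydrogen and C3.

Gas phase, electronic energies, barriers from the reactant at its lowest located minimum; the geometries come from B3LYP-D3(BJ)/def2-SVP. This step's barrier is 44.9 kcal/mol at B3LYP-D3(BJ)/def2-SVP and 39.2 kcal/mol at B3LYP-D3(BJ)/def2-TZVP: it moves by -5.7 kcal/mol. Eight of ten of the 101 steps of its class computed alike show a move between -6.2 kcal/mol and -4.9 kcal/mol, with a median of -5.7 kcal/mol: this step lies inside that span. Add the class's median to a barrier at B3LYP-D3(BJ)/def2-SVP: in eight of ten or more of these steps the sum lay within 0.8 kcal/mol of the barrier at B3LYP-D3(BJ)/def2-TZVP; on a next step of the class allow for as much. For this step the sum is 39.2 kcal/mol and the barrier at B3LYP-D3(BJ)/def2-TZVP 39.2 kcal/mol: 0.0 kcal/mol apart, within the allowance; with nothing added the two barriers lie 5.7 kcal/mol apart; this step is one of the 101 steps counted.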